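The bonds to be made and broken stand in the reaction as drawn, `Cl/[CH:8]=[CH:2]/[CH:9]=[CH:7]/CCC/[CH:6]=[CH:3]/Cl>>Cl[C@@H:8]1[CH:2]=[CH:9][C@@H:7]2CCC[C@H:6]2[C@@H:3]1Cl`. C8-C3 and C7-C6 form. C8-C2, C9-C7 and C3-C6 each drop to a single bond, and C2-C9 rises to a double bond. C8 and C3 each carry a chlorine atom, and three methylene groups link C7 to C6. The drawn product holds a six-membered ring of C8, C2, C9, C7, C6 and C3, and a five-membered ring of C7, C6 and the three methylene groups. As drawn, from left to right, this step is an intramolecular Diels-Alder reaction. The saddle point between the two minima has a trans ring fusion.

The saddle point and the minima on both sides were optimised at B3LYP-D3(BJ)/def2-SVP, and every other level is a single point on those geometries. How high is the barrier at each level? How far does each number lie from that of the geometry's own level?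

For the energies, here the level is B3LYP-D3(BJ)/def2-SVP in the gas phase, energies are told in electronic energy and a barrier is measured from the reactant at its lowest located minimum, save where something else is named. The step itself has a barrier of 25.6 kcal/mol at B3LYP-D3(BJ)/def2-SVP in the gas phase, in electronic energy, above the reactant at its lowest located minimum. The first single point assigns it a barrier of 34.2 kcal/mol at B3LYP/def2-SVP//B3LYP-D3(BJ)/def2-SVP in the gas phase, in electronic energy, above the reactant at its lowest located minimum. The next level in the series yields a barrier of 28.0 kcal/mol at M06-2X/6-31G(d)//B3LYP-D3(BJ)/def2-SVP in the gas phase, in electronic energy, above the reactant at its lowest located minimum. With the other basis set, the calculation finds a barrier of 30.4 kcal/mol at M06-2X/def2-TZVP//B3LYP-D3(BJ)/def2-SVP in the gas phase, in electronic energy, above the reactant at its lowest located minimum. Another single point on the same structures comes to a barrier of 29.9 kcal/mol at ωB97X-D/def2-SVP//B3LYP-D3(BJ)/def2-SVP in the gas phase, in electronic energy, above the reactant at its lowest located minimum. The last level of the series yields a barrier of 30.2 kcal/mol at ωB97M-V/def2-TZVP//B3LYP-D3(BJ)/def2-SVP in the gas phase, in electronic energy, above the reactant at its lowest located minimum.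

Now the reaction energies, in the same order of levels. The step as drawn has a reaction energy of -33.0 kcal/mol at B3LYP-D3(BJ)/def2-SVP in the gas phase, in electronic energy, between the reactant and the product, each at its lowest located minimum. The first single point assigns it a reaction energy of -25.2 kcal/mol at B3LYP/def2-SVP//B3LYP-D3(BJ)/def2-SVP in the gas phase, in electronic energy, between the reactant and the product, each at its lowest located minimum. The next entry is a reaction energy of -37.7 kcal/mol at M06-2X/6-31G(d)//B3LYP-D3(BJ)/def2-SVP in the gas phase, in electronic energy, between the reactant and the product, each at its lowest located minimum. The other basis set yields a reaction energy of -32.1 kcal/mol at M06-2X/def2-TZVP//B3LYP-D3(BJ)/def2-SVP in the gas phase, in electronic energy, between the reactant and the product, each at its lowest located minimum. Then comes a reaction energy of -39.5 kcal/mol at ωB97X-D/def2-SVP//B3LYP-D3(BJ)/def2-SVP in the gas phase, in electronic energy, between the reactant and the product, each at its lowest located minimum. The series closes with a reaction energy of -36.1 kcal/mol at ωB97M-V/def2-TZVP//B3LYP-D3(BJ)/def2-SVP in the gas phase, in electronic energy, between the reactant and the product, each at its lowest located minimum.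

What remains is the distance of each barrier from the geometry's own level. For the first single point, going from B3LYP-D3(BJ)/def2-SVP to B3LYP/def2-SVP//B3LYP-D3(BJ)/def2-SVP, in electronic energy in the gas phase, raises the barrier, counted from the reactant at its lowest located minimum, by 8.6 kcal/mol. For the next one, going from B3LYP-D3(BJ)/def2-SVP to M06-2X/6-31G(d)//B3LYP-D3(BJ)/def2-SVP, in electronic energy in the gas phase, raises the barrier, counted from the reactant at its lowest located minimum, by 2.4 kcal/mol. With the other basis set, going from B3LYP-D3(BJ)/def2-SVP to M06-2X/def2-TZVP//B3LYP-D3(BJ)/def2-SVP, in electronic energy in the gas phase, raises the barrier, counted from the reactant at its lowest located minimum, by 4.8 kcal/mol. For the following single point, going from B3LYP-D3(BJ)/def2-SVP to ωB97X-D/def2-SVP//B3LYP-D3(BJ)/def2-SVP, in electronic energy in the gas phase, raises the barrier, counted from the reactant at its lowest located minimum, by 4.3 kcal/mol. Finally, going from B3LYP-D3(BJ)/def2-SVP to ωB97M-V/def2-TZVP//B3LYP-D3(BJ)/def2-SVP, in electronic energy in the gas phase, raises the barrier, counted from the reactant at its lowest located minimum, by 4.6 kcal/mol.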